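Trust the drawing only for what it can show. At the reactant end of the path stand two separate molecules, and the reaction as drawn joins them into one ring: `CC(=O)[C:6](C(C)=O)=[S+:7][O-:2].C[C:3]#[C:5]Br>>CC(=O)[C:6]1(C(C)=O)[S:7][O:2][C:3](C)=[C:5]1Br`.

In the left-hand molecule, C6 carries two acetyl groups and a double bond to S7. S7 bears a positive formal charge and is bonded to O2, which bears a negative one. In the right-hand molecule, C3 carries a methyl group, C5 carries a bromine atom, and C3 and C5 share a triple bond. The step drawn here, read from left to right, is a 1,3-dipolar cycloaddition of a sulfine (a thiocarbonyl oxide) to an alkyne.

The drawn product deserves the same scrutiny. Two bonds form, C6-C5 and O2-C3, and a ring of five atoms closes: C6, S7, O2, C3 and C5. C6 keeps both acetyl groups. C6-S7 drops to a single bond, and both formal charges are gone from the drawing. C3 and C5 are joined by a double bond in the product, with the methyl group still on C3 and the bromine atom still on C5. S7 stays bonded to O2. A drawing of the two ends says nothing about the way between them, and that way is what needs checking.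

Two conventions come first. Unless something else is named, barriers are counted from the complex of the two partners and given in electronic energy, in the gas phase, at B3LYP-D3(BJ)/def2-SVP. The bond orders are of Wiberg's kind, in the IAO basis.

The atoms to watch are C6 and C5 on one side, O2 and C3 on the other. Where on the path does the transition state lie? The transition state is reached at 33% of the stretch of the path in which the bonds change. And what separates those two pairs of atoms at that spot? 33% into the stretch of the path in which the bonds change, the electronic energy at B3LYP-D3(BJ)/def2-SVP in the gas phase stands at 21.5 kcal/mol above the complex of the two partners; C6-C5 is 2.46 Å long (bond order 0.23), O2-C3 is 2.03 Å long (0.34).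

How high is the barrier, then? The calculation gives a 21.5 kcal/mol barrier above the complex of the two partners, in electronic energy at B3LYP-D3(BJ)/def2-SVP in the gas phase. Beside it stands a 29.0 kcal/mol barrier above the complex of the two partners, in electronic energy at ωB97M-V/def2-TZVP//B3LYP-D3(BJ)/def2-SVP in the gas phase.

How far have C6-C5 and O2-C3 come by this spot, in bond order, taken as a pair? The two forming bonds have made 27% of their change in bond order at the transition state, on average: by that measure (under 40% early, over 60% late) it is early; where it lies on the way, in per cent of the stretch, is another measure. The path has a single stage.

Now back to the same two pairs of atoms, on the other side of the saddle point. What stands between C6 and C5 there, and between O2 and C3? 98% into the stretch of the path in which the bonds change, the electronic energy at B3LYP-D3(BJ)/def2-SVP in the gas phase stands at 36.9 kcal/mol below the complex of the two partners; C6-C5 is 1.62 Å long (bond order 0.93), O2-C3 is 1.38 Å long (1.04). The path goes on beyond the point at 98% of that stretch: the energy there is still 18.6 kcal/mol above the minimum at the product end of the path. The step as a whole has a reaction energy of -55.5 kcal/mol between the minima at the two ends of the path, in electronic energy at B3LYP-D3(BJ)/def2-SVP in the gas phase. Oxidised sulfur needs a larger basis than def2-SVP. This step's reaction energy is better taken from ωB97M-V/def2-TZVP, which on the same geometries gives -50.9 kcal/mol.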